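Two bonds have to be made in `COC(=O)[C:1](C)=[N+:2]=[N-:5].c1coc([C:8]#[N:6])n1>>COC(=O)[C@:1]1(C)[N:2]=[N:5][N:6]=[C:8]1c1ncco1`: C1-C8 and N5-N6. No bond has to break outright, but C1-N2 drops to a single bond, and C8-N6, a triple bond in `[N:6]#[C:8]c1ncco1`, is a double bond in the product. Let us follow the atoms round the board: C1, N2, N5, N6 and C8 close a ring of five, and C1 keeps its methyl group and its ester group.

As drawn, from left to right, this step is a 1,3-dipolar cycloaddition of a diazo compound to a nitrile.

Now we want the height of the barrier. Which number do we write up, when one saddle point can be quoted in several kinds of energy? And from which starting point do we count it?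

Let us fix our convention: barriers are counted from the separated molecules; unless something else is named they are given in electronic energy, in the gas phase, at ωB97M-V/def2-TZVP//B3LYP-D3(BJ)/def2-SVP. Bare electronic energy is where we begin, and for this step the calculation finds a barrier in electronic energy above the separated molecules at ωB97M-V/def2-TZVP//B3LYP-D3(BJ)/def2-SVP in the gas phase that comes to 18.8 kcal/mol.

Then we work through the other kinds of energy, one at a time. Zero-point energy is the vibrational energy that a molecule keeps even in its lowest vibrational state. With that term included, we arrive at a barrier in electronic energy with zero-point energy above the separated molecules at ωB97M-V/def2-TZVP//B3LYP-D3(BJ)/def2-SVP in the gas phase that comes to 19.7 kcal/mol. Enthalpy is our next stop, with a barrier in enthalpy above the separated molecules at ωB97M-V/def2-TZVP//B3LYP-D3(BJ)/def2-SVP in the gas phase that comes to 19.1 kcal/mol.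

Free energy comes next, and here we have a barrier in free energy (harmonic, 1 atm) above the separated molecules at ωB97M-V/def2-TZVP//B3LYP-D3(BJ)/def2-SVP in the gas phase that comes to 33.0 kcal/mol. We turn to the low modes, and the computed value becomes a barrier in free energy (low modes after Grimme, 1 atm) above the separated molecules at ωB97M-V/def2-TZVP//B3LYP-D3(BJ)/def2-SVP in the gas phase that comes to 33.8 kcal/mol. The standard state is the remaining choice. For the low modes after Grimme, we write down a barrier in free energy (low modes after Grimme, 1 M) above the separated molecules at ωB97M-V/def2-TZVP//B3LYP-D3(BJ)/def2-SVP in the gas phase that comes to 31.9 kcal/mol. For the harmonic treatment, the board gets a barrier in free energy (harmonic, 1 M) above the separated molecules at ωB97M-V/def2-TZVP//B3LYP-D3(BJ)/def2-SVP in the gas phase that comes to 31.1 kcal/mol.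

So far we have counted from the separated molecules. The two partners also form a complex, and that minimum at the reactant end of the path is a starting point of its own. From that complex, the calculation places the saddle point at a barrier in electronic energy above the complex of the two partners at ωB97M-V/def2-TZVP//B3LYP-D3(BJ)/def2-SVP in the gas phase that comes to 25.4 kcal/mol. Staying with that zero, we also note a barrier in free energy (low modes after Grimme, 1 atm) above the complex of the two partners at ωB97M-V/def2-TZVP//B3LYP-D3(BJ)/def2-SVP in the gas phase that comes to 26.8 kcal/mol.

How far apart do the two zeros lie? Counted from the complex of the two partners the barrier in electronic energy at B3LYP-D3(BJ)/def2-SVP in the gas phase is 9.4 kcal/mol higher than counted from the separated molecules. Keep basis-set superposition in mind: with a double-zeta basis, partners that sit close use each other's basis functions, so the complex and the saddle point both come out a few kcal/mol too low relative to the separated molecules.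

Finally, we look at where the step leads. The path shows a reaction energy of -1.7 kcal/mol in electronic energy between the minima at the two ends of the path at B3LYP-D3(BJ)/def2-SVP in the gas phase. The step has a reaction energy of -8.4 kcal/mol in electronic energy between the minima at the two ends of the path at ωB97M-V/def2-TZVP//B3LYP-D3(BJ)/def2-SVP in the gas phase.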